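The first thing a forecaster would look for in these two structures is which ends could meet. The drawing to read is this: `c1ccc([N+:6](=[CH2:2])[O-:3])cc1.COCC[C:8]#[CH:4]>>COCC[C:8]1=[CH:4][CH2:2][N:6](c2ccccc2)[O:3]1`. As drawn, from left to right, this step is a 1,3-dipolar cycloaddition of a nitrone to an alkyne. Partner A is `[CH2:2]=[N+:6]([O-:3])c1ccccc1`, which bears C2, O3 and N6, and partner B is `[CH:4]#[C:8]CCOC`, which bears C4 and C8.

What can be read off the drawing without any calculation? In partner A, C2 is a methylene end doubly bonded to N6. N6 carries the positive formal charge and the phenyl group, and O3 on N6 carries the negative one. In partner B, C4 is the terminal carbon of the triple bond and C8 is the internal one, bearing the methoxyethyl chain. The new bonds are C2-C4 and O3-C8, so two bonds form. C2-N6 drops to a single bond, and C4-C8 stands as a double bond in the product. The product ring holds five atoms: O3, N6, C2, C4 and C8.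

What would these structures lead one to guess? The forecaster judged the alkyne unactivated and expected no strong push from an electron-withdrawing group. It reasoned that the barrier would then be governed mainly by the distortion needed to bend the two partners toward each other. It guessed one figure for that barrier above the separated molecules, with zero-point energy included. The forecaster mistook C2 for the nucleophilic end of the dipole, which in a nitrone is the oxygen, and reasoned that C2 would pair with the terminal carbon C4. It expected C2-C4 to be more advanced than O3-C8, since it pictured C8 as the substituted carbon with the smaller orbital coefficient. It guessed one length for each contact. The forecaster concluded that the transition state should lie early, since it expected a strongly exothermic step and two forming distances that would stay long.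

Each of these claims now needs its own test. Is there one saddle point between the two sides, or a halt on the way? The path runs in one stage.

Where do the two new contacts stand at that saddle point? The optimised structure has a C2-C4 distance of 2.17 Å at the transition state, set against a C2-C4 distance of 1.50 Å at the product end of the path. The blind forecast of 2.20 Å for C2-C4 at the transition state came out 0.03 Å too long, which counts as a hit. On the oxygen side, the calculation places an O3-C8 distance of 2.27 Å, beside an O3-C8 distance of 1.37 Å at the product end of the path. The blind forecast of 2.35 Å for O3-C8 at the transition state came out 0.08 Å too long, which counts as a hit.

Distances alone leave a question open: how much bonding have those contacts reached, and how much remains in the bonds the partners brought along? The bond orders are of Wiberg's kind, in the IAO basis and the charges are IAO charges, at B3LYP-D3(BJ)/def2-SVP. The saddle point carries C2-C4 with a bond order of 0.35 at the transition state and O3-C8 with a bond order of 0.24. Within the partners, the structure holds C2-N6 with a bond order of 1.37, C4-C8 with a bond order of 2.52 and N6-O3 with a bond order of 1.22. How far is that along the way from one end of the path to the other? C2-C4 stands at 34% of its change in bond order, and O3-C8 stands at 23% of its change in bond order. The two forming bonds have made 28% of their change in bond order on average. The blind forecast that the transition state would be early holds: the saddle point is early.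

Only now does energy enter, and it has to be defined before it is quoted. Unless the sentence names something else, read every energy as electronic energy with zero-point energy at ωB97M-V/def2-TZVP on geometries from B3LYP-D3(BJ)/def2-SVP in the gas phase and every barrier as measured from the separated molecules. What does it cost to bring each partner into its saddle-point shape? The electronic distortion energy of partner A at B3LYP-D3(BJ)/def2-SVP in the gas phase, 9.3 kcal/mol, and that of partner B, 9.4 kcal/mol, are about the same. What do the two partners recover from each other once they are in that shape? The calculation arrives at an electronic interaction energy of -13.8 kcal/mol between the two distorted partners at the transition state at B3LYP-D3(BJ)/def2-SVP in the gas phase. Do those terms close the account? The 9.3 kcal/mol of electronic energy to distort partner A, the 9.4 kcal/mol of electronic energy to distort partner B and the electronic interaction energy of -13.8 kcal/mol between them add up to the barrier of 4.9 kcal/mol in electronic energy above the separated molecules at B3LYP-D3(BJ)/def2-SVP in the gas phase.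

What lies at the other end of the step? There stands a reaction energy that comes to -49.4 kcal/mol in electronic energy with zero-point energy between the separate, relaxed molecules of the two sides at ωB97M-V/def2-TZVP//B3LYP-D3(BJ)/def2-SVP in the gas phase.

That leaves the height itself, and it comes to a barrier of 11.6 kcal/mol in electronic energy with zero-point energy above the separated molecules at ωB97M-V/def2-TZVP//B3LYP-D3(BJ)/def2-SVP in the gas phase. The blind forecast of 17.0 kcal/mol for the barrier in electronic energy with zero-point energy above the separated molecules at ωB97M-V/def2-TZVP//B3LYP-D3(BJ)/def2-SVP in the gas phase came out 5.4 kcal/mol too high.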